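Which bonds have to be made, and which have to change, in `COC[N:3]=[N+:8]=[N-:9].C[C:1]1=[CH:6]C1>>COC[N:3]1[N:8]=[N:9][C@:1]2(C)C[C@H:6]12`? As drawn, from left to right, this step is a 1,3-dipolar cycloaddition of an azide to an alkene. Take the left side. The azide is methoxymethyl azide: a methyl group on an oxygen, that oxygen on a methylene carbon, and that methylene carbon on N3, one end of the nitrogen chain N3, N8, N9. As drawn, N8 carries a positive formal charge and N9 a negative one. The partner is a cyclopropene, a ring of three carbons with a double bond between C1 and C6. What sits on those two carbons? C1 carries a methyl group, C6 carries one hydrogen, and both are bonded to the methylene carbon of that ring. Now the right side, which is one neutral molecule. N3-C6 forms, and N9-C1 forms, closing a five-membered ring of N3, N8, N9, C1 and C6. What is gone? C6-C1 drops to a single bond, and N3-N8 drops to a single bond. The one double bond of the new ring stands between N8 and N9. C1 and C6 are shared by the new ring and the three-membered carbon ring, which makes the product bicyclic. All energies are electronic energies in the gas phase; both levels are run on one set of geometries, from B3LYP-D3(BJ)/def2-SVP; a reaction energy is the difference between the separate, relaxed molecules of the two sides. This step's reaction energy is -54.1 kcal/mol at B3LYP-D3(BJ)/def2-SVP and -47.1 kcal/mol at B3LYP-D3(BJ)/def2-TZVP: a shift of +7.0 kcal/mol. For this class (636 counted steps), the median shift is +6.8 kcal/mol and eight of ten fall between +6.1 kcal/mol and +8.1 kcal/mol; this step is among those counted and lies inside that span. With a further step of this class in hand, add 6.8 kcal/mol to the value at B3LYP-D3(BJ)/def2-SVP, and the result estimates that step's reaction energy at B3LYP-D3(BJ)/def2-TZVP, with a margin of 1.3 kcal/mol, that span's farthest reach from its median; what the margin covers is the shift's spread among the counted steps, not the error of either level. This step by the rule: -54.1 kcal/mol plus 6.8 kcal/mol comes to -47.3 kcal/mol; at B3LYP-D3(BJ)/def2-TZVP the calculation gives -47.1 kcal/mol; the two values lie 0.2 kcal/mol apart, inside the margin.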